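Notes to self on the allyl shift in `[CH2:7]=[CH:4][CH2:6][O:2][c:9]1cc[c:5](COC)[cH:8][cH:10]1`, boat path.

The forecaster thought at once of a shift of the allyl group from the ether oxygen to the neighbouring ring carbon, running through a cyclic array of six atoms. Reading the drawn structures: O2-C6 breaks and C10-C7 forms. The allyl double bond moves over, meaning C4-C7 drops to a single bond and C6-C4 rises to a double bond. On the ring side C9-O2 rises to a double bond, giving the carbonyl group of `[CH2:6]=[CH:4][CH2:7][C@@H:10]1[CH:8]=[C:5](COC)C=C[C:9]1=[O:2]`. The methoxymethyl group stands on C5, across the ring from C9.

Now the reasoning toward the guesses. The forecaster reasoned that the ring gives up its special stabilisation in this step, so that the product should lie above the ether. It reasoned that this should push the barrier above that of an aliphatic analogue. The forecaster judged the methoxymethyl group to be a spectator, which should leave both barrier and geometry alone. The boat arrangement was expected to cost extra against a chair, and that extra was expected to go on top of the barrier. On the lengths, the forecaster assumed that bond breaking runs ahead of bond making in shifts of this kind. The carbon-oxygen bond should therefore be stretched at the saddle point, while the new carbon-carbon contact should still be the longer of the two. The forecaster thought the boat would keep the forming bond somewhat longer than a chair would. On position, the forecaster argued that the energy balance should push the saddle point toward the product side, but that the still-long forming bond should pull it back. The guess was a central transition state.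

On to the calculation, geometry to begin with. At the saddle point six of the eight labelled atoms form a ring, in the boat shape, and it carries a single imaginary frequency of 346i cm-1. For the new bond the optimised structure has C10-C7 measuring 2.28 Å at the transition state, on the way to C10-C7 measuring 1.57 Å at the product end of the path. On that distance, the blind forecast of 2.20 Å for C10-C7 at the transition state was 0.08 Å too short, which counts as a hit. The bond that is given up starts with O2-C6 measuring 1.42 Å at the reactant end of the path, and the saddle point shows O2-C6 measuring 2.20 Å at the transition state. The forecast of 1.97 Å for O2-C6 was 0.23 Å too short.

What moves in the imaginary mode? C10-C7 makes up 56% of the stretching of the two forming and breaking bonds in the imaginary mode, and O2-C6 makes up 44% of the stretching of the two forming and breaking bonds in the imaginary mode.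

Next question: how far has each bond come? A convention before that: by bond order is meant the Wiberg bond order in the IAO basis, by charge the IAO charge. The calculation finds a C10-C7 bond order of 0.34 at the transition state and an O2-C6 bond order of 0.25. In terms of progress, C10-C7 has covered 36% of the way to its product bond order, whereas O2-C6 has covered 74% of the way to its product bond order. At the transition state, C10-C7 is less advanced than O2-C6. The allyl fragment has a C6-C4 bond order of 1.53 at the transition state and a C4-C7 bond order of 1.43. The carbonyl end shows a C9-O2 bond order of 1.47. Worth noting for later that the ring bonds outside the six-atom array change too: there is a C10-C8 bond order of 1.28 and a C8-C5 bond order of 1.54. For the oxygen, the charges go from a charge of -0.33 e on O2 at the reactant end of the path to a charge of -0.45 e on O2 at the transition state. As for the course of the path, the path has a single stage, and along the path O2-C6 changes before C10-C7. Averaging over both bonds, the two forming and breaking bonds have made 55% of their change in bond order on average at the transition state. Regarding where the saddle point sits, the blind forecast that the transition state would be central holds: this is a central transition state.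

Last, the energies. Convention: unless something else is named, an energy here is a free energy (harmonic, 1 atm) at B3LYP-D3(BJ)/def2-SVP in the gas phase, and a barrier is counted from the minimum at the reactant end of the path. The dienone end comes out with a reaction energy of 9.9 kcal/mol in free energy (harmonic, 1 atm) between the minima at the two ends of the path at B3LYP-D3(BJ)/def2-SVP in the gas phase. The climb to the boat saddle point is a barrier of 36.4 kcal/mol in free energy (harmonic, 1 atm) above the minimum at the reactant end of the path at B3LYP-D3(BJ)/def2-SVP in the gas phase. Set against that number, the blind forecast of 37.0 kcal/mol for the barrier in free energy (harmonic, 1 atm) above the minimum at the reactant end of the path at B3LYP-D3(BJ)/def2-SVP in the gas phase was 0.6 kcal/mol too high, which counts as a hit.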